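`C[C:3](=[O:5])/[CH:4]=[C:6](/c1ccc(C#N)cc1)[CH3:7]`

The enone as drawn carries two methyl groups, and they stand on different carbons. One sits on the carbonyl carbon C3, which also bears O5 and is joined to the alkene carbon C4. The other is C7, attached to C6 at the opposite end of the C4-C6 double bond. C6 also carries an aryl ring with a cyano group at its para position, and C7 holds the hydrogen H7. With labels on the reacting atoms, the step is `C[C:3](=[O:5])/[CH:4]=[C:6](/c1ccc(C#N)cc1)[CH3:7]>>C/[C:3]([OH:5])=[CH:4]/[C:6](c1ccc(C#N)cc1)=[CH2:7]`. As drawn, from left to right, this step is a [1,5] sigmatropic shift of hydrogen from a methyl group, cis to the carbonyl group, to the oxygen of an enone or enal, giving a dienol.

One bond forms and one breaks: H7-O5 forms and H7-C7 breaks. The drawing also moves the double bonds. C6-C7 rises to a double bond, C3-C4 rises to a double bond, C4-C6 drops to a single bond and C3-O5 drops to a single bond. The right-hand structure therefore has a methylene end at C6 and a hydroxyl group on C3.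

The forecaster reasoned that the step would be demanding because a carbon-hydrogen bond would break while the oxygen-hydrogen bond formed. It reasoned that the path would run as a single concerted stage with one barrier. The forecaster expected the two bonds to change together. The forecaster assumed that the transition state would lie near the centre of the path.

For the path that comes next, unless the sentence names something else, read every energy as electronic energy at B3LYP-D3(BJ)/def2-SVP in the gas phase and every barrier as measured from the minimum at the reactant end of the path. Throughout, the bond orders are of Wiberg's kind, in the IAO basis. The atoms to watch are H7, C7 and O5. Take H7 between C7 and O5: at 27% of the stretch of the path in which the bonds change, the electronic energy at B3LYP-D3(BJ)/def2-SVP in the gas phase is 18.7 kcal/mol above the minimum at the reactant end of the path, with H7-O5 at 1.55 Å (bond order 0.14), H7-C7 at 1.14 Å (0.76).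

The top of the climb is the transition state. For it the calculation reports a barrier that comes to 30.5 kcal/mol in electronic energy above the minimum at the reactant end of the path at ωB97M-V/def2-TZVP//B3LYP-D3(BJ)/def2-SVP in the gas phase. The profile along the path shows a barrier that comes to 28.0 kcal/mol in electronic energy above the minimum at the reactant end of the path at B3LYP-D3(BJ)/def2-SVP in the gas phase. The blind forecast of 45.0 kcal/mol for the barrier in electronic energy above the minimum at the reactant end of the path at B3LYP-D3(BJ)/def2-SVP in the gas phase turned out 17.0 kcal/mol too high.

Where does the transition state lie on the path? 45% of the stretch of the path in which the bonds change lies before the transition state. The blind forecast that the transition state would be central holds: the two forming and breaking bonds have made 54% of their change in bond order at the transition state, on average: by that measure (under 40% early, over 60% late) it is central; where it lies on the way, in per cent of the stretch, is another measure.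

How do H7-C7 and H7-O5 stand relative to each other at the transition state? H7-C7 and H7-O5 are about equally far along at the transition state. H7-C7 reaches half of its change at 43% of the stretch of the path in which the bonds change, while H7-O5 reaches half of its change at 44% of that stretch. The blind forecast that the two bonds would change together along the path is left without a verdict here.

How many stages does the path pass through? The forecast that the path would run in one stage holds: the path runs in one stage.

Beyond the barrier, the bond to watch is H7-O5, with C7 on the other side of H7. At 97% of the stretch of the path in which the bonds change, the electronic energy at B3LYP-D3(BJ)/def2-SVP in the gas phase is 15.4 kcal/mol above the minimum at the reactant end of the path, with H7-O5 at 0.98 Å (bond order 0.77), H7-C7 at 1.88 Å (0.07). The point at 97% of that stretch is not the path's end: its energy stands 3.6 kcal/mol above the minimum at the product end of the path. The calculation finds an 11.8 kcal/mol reaction energy in electronic energy between the minima at the two ends of the path at B3LYP-D3(BJ)/def2-SVP in the gas phase.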